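The reactant `C[C@H:8]1[O:3][C:9](=O)[CH2:6][CH:5]=[C:1]1O[Si](C)(C)C` is a six-membered ring. C1 carries the trimethylsilyloxy group and is double-bonded to C5. C6 is a methylene group that joins C5 to the carbonyl carbon C9. C9 is bonded to the ring oxygen O3, and O3 is bonded to C8, which carries the methyl group and closes the ring at C1. Let us write the whole step on the board: `C[Si](C)(C)O[C:1]1=[CH:5][CH2:6][C:9](=O)[O:3][C@@H:8]1C>>C[Si](C)(C)O/[C:1](=[CH:8]\C)[CH:5]=[CH2:6].O=[C:9]=[O:3]`. As drawn, from left to right, this step is a retro-hetero-Diels-Alder loss of carbon dioxide from a 3,6-dihydro-2-pyranone to a diene.

Two bonds break, C6-C9 and C8-O3, and C9 leaves with O3 as carbon dioxide. C5-C1 drops to a single bond, C6-C5 rises to a double bond, C1-C8 rises to a double bond, and O3-C9 rises to a double bond. Our yardstick for these bonds: by bond order is meant the Wiberg bond order in the IAO basis.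

The forecaster reasoned that six electrons would move in a closed loop through one transition state. It concluded that the path would run in one stage. The forecaster reasoned that stretching C8-O3 would place positive character on C8, and mistakenly thought that this would be relayed through C1 to the silyloxy oxygen; C1 is the middle carbon of the allyl unit, so such a charge is shared with C5 instead. It thought that C6-C9 would have no comparable polarization. The forecaster concluded that C8-O3 would break earlier. It reasoned that weakening two bonds at once would cost energy and that the silyloxy group would lower that cost somewhat. The forecaster judged that the breaking bonds would have gone further than the new double bonds at the saddle point, so it expected a central transition state.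

Now we walk the path. Unless something else is named, an energy here is an electronic energy at B3LYP-D3(BJ)/def2-SVP in the gas phase, and a barrier is counted from the minimum at the reactant end of the path. Where do C6-C9 and C8-O3 stand on the climb? At 24% of the stretch of the path in which the bonds change the electronic energy at B3LYP-D3(BJ)/def2-SVP in the gas phase is 28.0 kcal/mol above the minimum at the reactant end of the path, with C6-C9 at 1.56 Å (bond order 0.91), C8-O3 at 1.89 Å (0.64).

How high is the saddle point? The climb comes out as a barrier of 36.7 kcal/mol in electronic energy above the minimum at the reactant end of the path at B3LYP-D3(BJ)/def2-SVP in the gas phase. Beside it stands a barrier of 43.2 kcal/mol in electronic energy above the minimum at the reactant end of the path at ωB97M-V/def2-TZVP//B3LYP-D3(BJ)/def2-SVP in the gas phase. The blind forecast of 30.0 kcal/mol for the barrier in electronic energy above the minimum at the reactant end of the path at B3LYP-D3(BJ)/def2-SVP in the gas phase lies 6.7 kcal/mol under the calculated value.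

Where on the stretch does the transition state lie? The transition state comes at 52% of the stretch of the path in which the bonds change. The blind forecast that the transition state would be central holds: judged by how far the bond changes have come, the transition state is central.

Do C6-C9 and C8-O3 change together or one after the other? At the transition state, C6-C9 is less advanced than C8-O3. C8-O3 is half changed at 39% of the stretch of the path in which the bonds change, and C6-C9 is half changed at 64% of that stretch. As for the sequence, the blind forecast that C8-O3 would change before C6-C9 along the path holds: along the path C6-C9 lags behind C8-O3. Turning to the shape of the path, the forecast that the path would run in one stage holds: along the path the bonds change in one stage.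

We look again at C6-C9 and C8-O3 on the other side of the saddle point. At 97% of the stretch of the path in which the bonds change the electronic energy at B3LYP-D3(BJ)/def2-SVP in the gas phase is 18.4 kcal/mol above the minimum at the reactant end of the path, with C6-C9 at 2.35 Å (bond order 0.10), C8-O3 at 2.51 Å (0.02). At 97% of that stretch the path is not yet at its end: the energy there lies 17.4 kcal/mol above the minimum at the product end of the path. The calculation finds a reaction energy of 1.0 kcal/mol in electronic energy between the minima at the two ends of the path at B3LYP-D3(BJ)/def2-SVP in the gas phase.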